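`COC(OC)[CH:7]=[O+:6][BH3-:5]`

Start with the drawing. C7 carries one hydrogen, is double-bonded to O6, and has a neighbouring carbon with two methoxy groups on it. O6 bears a positive formal charge and is bonded to B5, which bears a negative formal charge and three hydrogens, one of them H5. The step as drawn is `COC(OC)[CH:7]=[O+:6][BH3-:5]>>COC(OC)[CH2:7][O:6][BH2:5]`. The step drawn here, read from left to right, is a hydride shift from boron to carbon in the Lewis adduct of a borane and a carbonyl compound. The H5-C7 bond forms, the B5-H5 bond breaks and C7-O6 drops to a single bond. The product side shows no formal charges.

From these structures one would expect the boron on O6 to have activated C7 already. The forecaster reasoned that the neighbouring carbon with its two methoxy groups would make C7 more willing to accept hydride. It expected the hydride to start close to C7, and it thought the path would need only slight bending at boron. The forecaster concluded that this barrier should come out a bit beneath that of an unsubstituted aldehyde. The forecaster reasoned that losing the formal charges would release a great deal of energy. It expected the new carbon-hydrogen bond and a strong covalent boron-oxygen bond to add to that release. It thought the dative bond in the reactant would temper the gain somewhat.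

From here on, energies are given in electronic energy at ωB97M-V/def2-TZVP//B3LYP-D3(BJ)/def2-SVP in the gas phase, unless something else is named, and a barrier is counted from the reactant at its lowest located minimum. The calculation finds a barrier in electronic energy above the reactant at its lowest located minimum at ωB97M-V/def2-TZVP//B3LYP-D3(BJ)/def2-SVP in the gas phase that comes to 14.3 kcal/mol. The blind forecast of 7.0 kcal/mol for the barrier in electronic energy above the reactant at its lowest located minimum at ωB97M-V/def2-TZVP//B3LYP-D3(BJ)/def2-SVP in the gas phase was 7.3 kcal/mol too low.

Now the other kinds of energy. Zero-point energy brings us to a barrier in electronic energy with zero-point energy above the reactant at its lowest located minimum at ωB97M-V/def2-TZVP//B3LYP-D3(BJ)/def2-SVP in the gas phase that comes to 13.4 kcal/mol. Enthalpy comes next, with a barrier in enthalpy above the reactant at its lowest located minimum at ωB97M-V/def2-TZVP//B3LYP-D3(BJ)/def2-SVP in the gas phase that comes to 13.1 kcal/mol. The number that governs the rate of a step is the height of its saddle point once heat and disorder are counted in. Here that means a barrier in free energy (harmonic, 1 atm) above the reactant at its lowest located minimum at ωB97M-V/def2-TZVP//B3LYP-D3(BJ)/def2-SVP in the gas phase that comes to 13.3 kcal/mol. Changing the standard state gives a barrier in free energy (harmonic, 1 M) above the reactant at its lowest located minimum at ωB97M-V/def2-TZVP//B3LYP-D3(BJ)/def2-SVP in the gas phase that comes to 13.3 kcal/mol. With the low modes treated differently, the step shows a barrier in free energy (low modes after Grimme, 1 atm) above the reactant at its lowest located minimum at ωB97M-V/def2-TZVP//B3LYP-D3(BJ)/def2-SVP in the gas phase that comes to 13.6 kcal/mol. Changing the standard state once more gives a barrier in free energy (low modes after Grimme, 1 M) above the reactant at its lowest located minimum at ωB97M-V/def2-TZVP//B3LYP-D3(BJ)/def2-SVP in the gas phase that comes to 13.6 kcal/mol.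

Next comes the choice of method. With the saddle point and the minima on both sides kept as optimised at B3LYP-D3(BJ)/def2-SVP, the barrier in electronic energy above the reactant at its lowest located minimum in the gas phase comes to 15.7 kcal/mol at B3LYP-D3(BJ)/def2-SVP, 14.3 kcal/mol at PBE0-D3(BJ)/def2-SVP, 14.4 kcal/mol at ωB97X-D/6-311+G(d,p), 14.9 kcal/mol at ωB97X-D/def2-TZVP and 14.3 kcal/mol at ωB97M-V/def2-TZVP. Taken one at a time, in electronic energy in the gas phase, the change from B3LYP-D3(BJ)/def2-SVP to PBE0-D3(BJ)/def2-SVP//B3LYP-D3(BJ)/def2-SVP lowers the barrier, counted from the reactant at its lowest located minimum, by 1.4 kcal/mol. Beside that, in electronic energy in the gas phase, the change from B3LYP-D3(BJ)/def2-SVP to ωB97X-D/6-311+G(d,p)//B3LYP-D3(BJ)/def2-SVP lowers the barrier, counted from the reactant at its lowest located minimum, by 1.3 kcal/mol. In electronic energy in the gas phase, the change from B3LYP-D3(BJ)/def2-SVP to ωB97X-D/def2-TZVP//B3LYP-D3(BJ)/def2-SVP moves the barrier, counted from the reactant at its lowest located minimum, by 0.8 kcal/mol, which counts as about the same.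

Solvent comes in last. Going from the gas phase to a conductor-like polarizable continuum model of acetonitrile at B3LYP-D3(BJ)/def2-SVP, in electronic energy, raises the barrier, counted from the reactant at its lowest located minimum, by 3.0 kcal/mol. Next to that, going from the gas phase to the SMD (solvation model based on density) continuum model of acetonitrile at B3LYP-D3(BJ)/def2-SVP, in electronic energy, raises the barrier, counted from the reactant at its lowest located minimum, by 3.3 kcal/mol. Then, going from the gas phase to a conductor-like polarizable continuum model of toluene at B3LYP-D3(BJ)/def2-SVP, in electronic energy, raises the barrier, counted from the reactant at its lowest located minimum, by 1.7 kcal/mol. Alongside that, going from the gas phase to the SMD (solvation model based on density) continuum model of toluene at B3LYP-D3(BJ)/def2-SVP, in electronic energy, raises the barrier, counted from the reactant at its lowest located minimum, by 1.5 kcal/mol.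

That leaves the product. The step ends at a -43.2 kcal/mol reaction energy in electronic energy between the minima at the two ends of the path at ωB97M-V/def2-TZVP//B3LYP-D3(BJ)/def2-SVP in the gas phase. The same two minima also carry a -42.9 kcal/mol reaction energy in electronic energy between the minima at the two ends of the path at B3LYP-D3(BJ)/def2-SVP in the gas phase. The calculation adds a -43.1 kcal/mol reaction energy in electronic energy between the separate, relaxed molecules of the two sides at ωB97M-V/def2-TZVP//B3LYP-D3(BJ)/def2-SVP in the gas phase. The blind forecast of -33.0 kcal/mol for the reaction energy in electronic energy between the separate, relaxed molecules of the two sides at ωB97M-V/def2-TZVP//B3LYP-D3(BJ)/def2-SVP in the gas phase was 10.1 kcal/mol too high.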